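The structures of `CC(=O)O[C:1]([CH:5]=[CH2:9])=[CH2:4].CN(C)C(=O)[C:2]#[CH:7]>>CC(=O)O[C:1]1=[CH:5][CH2:9][C:2](C(=O)N(C)C)=[CH:7][CH2:4]1` put the acetoxy group on C1, an inner carbon of the diene, and the dimethylamide group on C2, one end of the triple bond. C4 and C9 are the methylene ends of the diene. C4 is bonded directly to C1, while C9 is bonded to C5, which bears a hydrogen. C7, the other end of the triple bond, carries a hydrogen. As drawn, C9-C2 and C4-C7 form. The product holds a ring of six carbon atoms. Read across the arrow, C5-C1 rises to a double bond, C9-C5 and C1-C4 drop to single bonds, and C2-C7 is drawn triple on the left and double on the right.

The step drawn here, read from left to right, is a Diels-Alder reaction with an alkyne as the dienophile. Turning an acyl group about its bond to the alkyne carbon can give more than one saddle point, and only one of them is given here, so its barrier is not shown to be the lowest; a check of eight reactions of amide, aldehyde, trifluoromethyl ketone and diester alkynes (b3lyp-d3bj with def2-svp, up to five starts each) found two to four, the two lowest about the same in height on six, close on two.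

From the structures alone, a forecaster weighed the two substituents. The forecaster reasoned that the acyl group would drain the oxygen and leave the acetoxy group a weak donor. It reasoned that the nitrogen lone pair would likewise blunt the amide as an acceptor, and it thought an alkyne somewhat less reactive than a comparable alkene. The forecaster expected a small cost from the conformation the diene would have to adopt. The forecaster inferred a single figure for the barrier above the separated molecules from these factors. The forecaster reasoned that turning two pi bonds into two new ring bonds should be strongly exothermic, and that an alkyne should give a stronger effect than an alkene.

Energies are given in electronic energy at ωB97M-V/def2-TZVP//B3LYP-D3(BJ)/def2-SVP in the gas phase and a barrier is counted from the separated molecules, unless something else is named. At the saddle point the reacting atoms form a ring of six atoms. For this structure the calculation finds a barrier that comes to 16.0 kcal/mol above the separated molecules, in electronic energy at ωB97M-V/def2-TZVP//B3LYP-D3(BJ)/def2-SVP in the gas phase. The blind forecast of 20.0 kcal/mol for the barrier in electronic energy above the separated molecules at ωB97M-V/def2-TZVP//B3LYP-D3(BJ)/def2-SVP in the gas phase turned out 4.0 kcal/mol too high.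

A second starting point for the count is the complex of the two partners. From that zero the count yields a barrier that comes to 20.6 kcal/mol above the complex of the two partners, in electronic energy at ωB97M-V/def2-TZVP//B3LYP-D3(BJ)/def2-SVP in the gas phase. Counted from the complex of the two partners the barrier in electronic energy at B3LYP-D3(BJ)/def2-SVP in the gas phase is 5.3 kcal/mol higher than counted from the separated molecules. The depth of the complex is no sharp number here: in a double-zeta basis close partners borrow each other's basis functions, and that lowers both the complex and the transition state by a few kcal/mol against the separated molecules.

The geometries now stay fixed while the energy method changes. With the saddle point and the minima on both sides kept as optimised at B3LYP-D3(BJ)/def2-SVP, the barrier in electronic energy above the separated molecules in the gas phase comes to 10.4 kcal/mol at B3LYP-D3(BJ)/def2-SVP, 15.1 kcal/mol at M06-2X/6-311+G(d,p), 13.5 kcal/mol at M06-2X/6-31G(d) and 16.0 kcal/mol at ωB97M-V/def2-TZVP. Going from B3LYP-D3(BJ)/def2-SVP to M06-2X/6-31G(d)//B3LYP-D3(BJ)/def2-SVP, in electronic energy in the gas phase, raises the barrier, counted from the separated molecules, by 3.1 kcal/mol. In the same comparison, going from B3LYP-D3(BJ)/def2-SVP to M06-2X/6-311+G(d,p)//B3LYP-D3(BJ)/def2-SVP, in electronic energy in the gas phase, raises the barrier, counted from the separated molecules, by 4.7 kcal/mol.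

A surrounding continuum is the last variation. The barrier, counted from the separated molecules, moves by 0.4 kcal/mol on the way from the gas phase into a conductor-like polarizable continuum model of toluene, at B3LYP-D3(BJ)/def2-SVP, in electronic energy: the two values count as about the same; the barrier, counted from the separated molecules, moves by 0.2 kcal/mol on the way from the gas phase into the SMD (solvation model based on density) continuum model of toluene, at B3LYP-D3(BJ)/def2-SVP, in electronic energy: the two values count as about the same. A second medium comes next, again in two models. The barrier, counted from the separated molecules, moves by 0.8 kcal/mol on the way from the gas phase into a conductor-like polarizable continuum model of acetonitrile, at B3LYP-D3(BJ)/def2-SVP, in electronic energy: the two values count as about the same; the barrier, counted from the separated molecules, moves by 0.2 kcal/mol on the way from the gas phase into the SMD (solvation model based on density) continuum model of acetonitrile, at B3LYP-D3(BJ)/def2-SVP, in electronic energy: the two values count as about the same.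

The step leads to the ring drawn on the right. The path shows a reaction energy of -63.1 kcal/mol between the minima at the two ends of the path, in electronic energy at B3LYP-D3(BJ)/def2-SVP in the gas phase. The step ends on a reaction energy of -62.6 kcal/mol between the minima at the two ends of the path, in electronic energy at ωB97M-V/def2-TZVP//B3LYP-D3(BJ)/def2-SVP in the gas phase. The two sides have a reaction energy of -67.2 kcal/mol between the separate, relaxed molecules of the two sides, in electronic energy at ωB97M-V/def2-TZVP//B3LYP-D3(BJ)/def2-SVP in the gas phase. The blind forecast of -46.0 kcal/mol for the reaction energy in electronic energy between the separate, relaxed molecules of the two sides at ωB97M-V/def2-TZVP//B3LYP-D3(BJ)/def2-SVP in the gas phase turned out 21.2 kcal/mol too high.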